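A: In `CC[C:2](/[CH:5]=[N:9]/c1ccc(OC)cc1)=[N+:3]=[N-:1]>>CC[c:2]1[cH:5][n:9](-c2ccc(OC)cc2)[n:1][n:3]1` one bond has to be made, N9-N1, and no bond has to break.

B: What happens to the rest of the chain?

A: C5-C2 rises to a double bond, and N9-C5 and C2-N3 each drop to a single bond. The ring of the product has five atoms: C2, C5, N9, N1 and N3. The ethyl group stands on C2 and the methoxyphenyl group on N9. The step drawn here, read from left to right, is a ring closure of an alpha-diazoimine to a 1,2,3-triazole.

B: Where was the geometry found, and how high is the barrier to closing N9-N1? And how far does that number differ from level to level?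

A: The saddle point and the minima on both sides were optimised at B3LYP-D3(BJ)/def2-SVP, and every other level here is a single point on those structures. The level is B3LYP-D3(BJ)/def2-SVP in the gas phase, the energies are given in electronic energy and a barrier is counted from the minimum at the reactant end of the path, unless something else is named. The calculation finds a barrier of 6.8 kcal/mol at B3LYP-D3(BJ)/def2-SVP in the gas phase, in electronic energy, above the minimum at the reactant end of the path. The step comes with a -21.3 kcal/mol reaction energy at B3LYP-D3(BJ)/def2-SVP in the gas phase, in electronic energy, between the minima at the two ends of the path.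

B: Keep the functional and change the basis set: what comes out?

A: The single points give a barrier of 6.6 kcal/mol at B3LYP-D3(BJ)/6-31G(d)//B3LYP-D3(BJ)/def2-SVP in the gas phase, in electronic energy, above the minimum at the reactant end of the path. Beside it stands a -21.8 kcal/mol reaction energy at B3LYP-D3(BJ)/6-31G(d)//B3LYP-D3(BJ)/def2-SVP in the gas phase, in electronic energy, between the minima at the two ends of the path. In electronic energy in the gas phase, the change from B3LYP-D3(BJ)/def2-SVP to B3LYP-D3(BJ)/6-31G(d)//B3LYP-D3(BJ)/def2-SVP moves the barrier, counted from the minimum at the reactant end of the path, by 0.2 kcal/mol: the two values count as about the same.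

B: And with the dispersion term removed, on each of those two basis sets?

A: One single point yields a barrier of 7.3 kcal/mol at B3LYP/def2-SVP//B3LYP-D3(BJ)/def2-SVP in the gas phase, in electronic energy, above the minimum at the reactant end of the path. The step then carries a -20.5 kcal/mol reaction energy at B3LYP/def2-SVP//B3LYP-D3(BJ)/def2-SVP in the gas phase, in electronic energy, between the minima at the two ends of the path. In electronic energy in the gas phase, the change from B3LYP-D3(BJ)/def2-SVP to B3LYP/def2-SVP//B3LYP-D3(BJ)/def2-SVP moves the barrier, counted from the minimum at the reactant end of the path, by 0.5 kcal/mol: the two values count as about the same. The other yields a barrier of 7.1 kcal/mol at B3LYP/6-31G(d)//B3LYP-D3(BJ)/def2-SVP in the gas phase, in electronic energy, above the minimum at the reactant end of the path. With it comes a -21.0 kcal/mol reaction energy at B3LYP/6-31G(d)//B3LYP-D3(BJ)/def2-SVP in the gas phase, in electronic energy, between the minima at the two ends of the path. In electronic energy in the gas phase, the change from B3LYP-D3(BJ)/def2-SVP to B3LYP/6-31G(d)//B3LYP-D3(BJ)/def2-SVP moves the barrier, counted from the minimum at the reactant end of the path, by 0.3 kcal/mol: the two values count as about the same.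

B: Now a second functional, on two further basis sets. What does the first of them give?

A: Its single points come to a barrier of 9.1 kcal/mol at ωB97X-D/6-311+G(d,p)//B3LYP-D3(BJ)/def2-SVP in the gas phase, in electronic energy, above the minimum at the reactant end of the path. The step has a -25.5 kcal/mol reaction energy at ωB97X-D/6-311+G(d,p)//B3LYP-D3(BJ)/def2-SVP in the gas phase, in electronic energy, between the minima at the two ends of the path. In electronic energy in the gas phase, the change from B3LYP-D3(BJ)/def2-SVP to ωB97X-D/6-311+G(d,p)//B3LYP-D3(BJ)/def2-SVP raises the barrier, counted from the minimum at the reactant end of the path, by 2.3 kcal/mol.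

B: And the last one?

A: There the calculation has a barrier of 9.6 kcal/mol at ωB97X-D/def2-TZVP//B3LYP-D3(BJ)/def2-SVP in the gas phase, in electronic energy, above the minimum at the reactant end of the path. The step has a -25.4 kcal/mol reaction energy at ωB97X-D/def2-TZVP//B3LYP-D3(BJ)/def2-SVP in the gas phase, in electronic energy, between the minima at the two ends of the path. In electronic energy in the gas phase, the change from B3LYP-D3(BJ)/def2-SVP to ωB97X-D/def2-TZVP//B3LYP-D3(BJ)/def2-SVP raises the barrier, counted from the minimum at the reactant end of the path, by 2.8 kcal/mol.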